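`[N-:2]=[N+:8]=[O:7].Clc1cccc(C[C:5]#[CH:6])c1`

O7-C5 and N2-C6 are the two bonds to be made, and this is the drawing that calls for them: `[N-:2]=[N+:8]=[O:7].Clc1cccc(C[C:5]#[CH:6])c1>>Clc1cccc(C[c:5]2[o:7][n:8][n:2][cH:6]2)c1`. The step drawn here, read from left to right, is a 1,3-dipolar cycloaddition of nitrous oxide to an alkyne. On the left stands nitrous oxide, `[N-:2]=[N+:8]=[O:7]`, a chain of three atoms with N8 in the middle: N2 at one end carries the formal negative charge, N8 the formal positive charge, and O7 is the other end. Its partner is `[CH:6]#[C:5]Cc1cccc(Cl)c1`, a terminal alkyne. C6 is the alkyne end and bears one hydrogen; C5 bears a methylene group, and that methylene links to a benzene ring with a chlorine meta to it. The product is `Clc1cccc(C[c:5]2[cH:6][n:2][n:8][o:7]2)c1`, a neutral molecule with a five-membered ring made of C5, O7, N8, N2 and C6 in that order. The oxygen end of the chain ends up on the carbon with the methylene group, and the nitrogen end on the carbon with the hydrogen. No connection between atoms is gone in the drawing; what is lost is multiple bonding. O7-N8 drops to a single bond. C5-C6, a triple bond in the alkyne, is a ring bond in the product, and N8-N2, drawn double in nitrous oxide, is a ring bond too. The formal charges on N2 and N8 are gone from the product side.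

By reaction energy is meant the difference between the separate, relaxed molecules of the two sides; all energies are electronic energies in the gas phase; the geometries come from B3LYP-D3(BJ)/def2-SVP and stay the same at both levels. The reaction energy of this step is -46.6 kcal/mol at B3LYP-D3(BJ)/def2-SVP, -41.4 kcal/mol at B3LYP-D3(BJ)/def2-TZVP, a shift of +5.2 kcal/mol. Within the class, over 119 counted steps, shifts run from +5.3 kcal/mol to +6.3 kcal/mol in eight cases of ten, with a median of +5.8 kcal/mol; this step is among those counted and lies under that span. For a further step of this class, the class's rule gives that step's reaction energy at B3LYP-D3(BJ)/def2-TZVP as the one at B3LYP-D3(BJ)/def2-SVP plus 5.8 kcal/mol, usually to within 0.5 kcal/mol, that span's farthest reach from its median; such a margin covers the move from one level to the other and says nothing of the error left at the second. Worked on this step, -46.6 kcal/mol plus 5.8 kcal/mol makes -40.8 kcal/mol, where B3LYP-D3(BJ)/def2-TZVP gives -41.4 kcal/mol; the difference, 0.6 kcal/mol, is outside the margin; without the median shift the two values lie 5.2 kcal/mol apart.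

How often such an estimate holds was counted on some computed cases of the class; for further cases it may hold less often.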